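The forecaster saw the structures of the two molecules, the bonds that change, the level of theory and the medium, and it saw no number of the calculation: no energy, no length, no charge. The reaction as drawn is `O=[C:1]=[CH:3]C(F)(F)F.FC(F)(F)c1cccc([CH:7]=[O:6])c1>>O=[C:1]1[C@H:3](C(F)(F)F)[C@@H:7](c2cccc(C(F)(F)F)c2)[O:6]1`. The step drawn here, read from left to right, is a [2+2] cycloaddition of a ketene with a carbonyl compound to a beta-lactone. Partner A is `O=[C:1]=[CH:3]C(F)(F)F`, which bears C1 and C3, and partner B is `[O:6]=[CH:7]c1cccc(C(F)(F)F)c1`, which bears O6 and C7. On the left, C3 carries the trifluoromethyl group, C1 carries the terminal oxygen of partner A, and a double bond joins C1 to C3. C7 of partner B carries a hydrogen and an aryl ring with a second trifluoromethyl group at its meta position, and a double bond joins C7 to O6. Two bonds form, C3-C7 and C1-O6. Each of C3-C1 and C7-O6 drops to a single bond. The product holds a ring of four atoms, with one oxygen in the ring and one outside it.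

From these structures the forecaster reasoned that C1 would be the electrophilic site of partner A. It argued that the trifluoromethyl group on C3 would make C1 poorer still in electrons, and that the lone pairs of O6 would make that oxygen the natural nucleophile toward C1. The forecaster expected C1-O6 to dominate the transition state, with C3-C7 still long and only partly formed. The carbon-oxygen bond should still stretch beyond its final length, and the carbon-carbon bond should remain distant from its own final length. The forecaster reasoned that the trifluoromethyl group on the aryl ring would make O6 a slightly poorer donor, and that the electrophilic ketene would compensate. It guessed a value for the barrier above the complex of the two partners, with no catalyst present. The forecaster concluded that the transition state would be central, since one bond would be advanced and the other only begun, and since the ketene would have lost much of its cumulene character while the ring would still be open.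

The saddle point of the calculation can now be read bond by bond. The optimised structure has C3-C7 at 2.40 Å at the transition state. The forecast of 2.30 Å for C3-C7 was 0.10 Å too short, which counts as a hit. The path closes with C3-C7 at 1.55 Å at the product end of the path. Turning to the other new bond, the saddle point has C1-O6 at 1.57 Å at the transition state. The forecast of 1.85 Å for C1-O6 was 0.28 Å too long. The lactone has C1-O6 at 1.37 Å at the product end of the path.

How far have the bonds come at that point? By bond order is meant the Wiberg bond order in the IAO basis, by charge the IAO charge, at B3LYP-D3(BJ)/def2-SVP. The saddle point carries a C3-C7 bond order of 0.30 at the transition state and a C1-O6 bond order of 0.65. The two bonds drawn double in the partners stand at a C3-C1 bond order of 1.29 and a C7-O6 bond order of 1.31. C3-C7 has made 31% of its change in bond order, and C1-O6 has made 61% of its change in bond order. The two forming bonds have made 46% of their change in bond order on average. The blind forecast that the transition state would be central holds: the transition state is central. Along the path the bonds change in one stage.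

Between the partners, partner B has given up 0.17 e of charge at the transition state, and partner A has taken up 0.17 e of charge at the transition state. Read across the two molecules, the gap from the HOMO of partner A to the LUMO of partner B at B3LYP-D3(BJ)/def2-SVP, 5.3 eV, and the gap from the HOMO of partner B to the LUMO of partner A at B3LYP-D3(BJ)/def2-SVP, 5.4 eV, are about the same.

The energy of the step remains. What follows is electronic energy at ωB97M-V/def2-TZVP on geometries from B3LYP-D3(BJ)/def2-SVP in the gas phase wherever nothing else is named, with each barrier counted from the complex of the two partners. The cost of reaching the saddle point from the separated molecules divides into distortion and interaction. The 28.8 kcal/mol of electronic energy to distort partner A, the 7.2 kcal/mol of electronic energy to distort partner B and the electronic interaction energy of -19.1 kcal/mol between them add up to the barrier of 16.9 kcal/mol in electronic energy above the separated molecules at B3LYP-D3(BJ)/def2-SVP in the gas phase. Two continuum media can be set beside that figure. Going from the gas phase to the SMD (solvation model based on density) continuum model of toluene at B3LYP-D3(BJ)/def2-SVP, in electronic energy, lowers the barrier, counted from the separated molecules, by 1.4 kcal/mol. Going from the gas phase to the SMD (solvation model based on density) continuum model of acetonitrile at B3LYP-D3(BJ)/def2-SVP, in electronic energy, lowers the barrier, counted from the separated molecules, by 3.6 kcal/mol. Across the whole step the calculation reports a reaction energy of -23.8 kcal/mol in electronic energy between the minima at the two ends of the path at ωB97M-V/def2-TZVP//B3LYP-D3(BJ)/def2-SVP in the gas phase.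

How high is the climb from the complex? One functional gives a barrier in electronic energy above the complex of the two partners at M06-2X/def2-TZVP//B3LYP-D3(BJ)/def2-SVP in the gas phase that comes to 28.5 kcal/mol. Another gives a barrier in electronic energy above the complex of the two partners at ωB97X-D/6-311+G(d,p)//B3LYP-D3(BJ)/def2-SVP in the gas phase that comes to 28.0 kcal/mol. Last comes a barrier in electronic energy above the complex of the two partners at ωB97M-V/def2-TZVP//B3LYP-D3(BJ)/def2-SVP in the gas phase that comes to 27.8 kcal/mol. The blind forecast of 24.0 kcal/mol for the barrier in electronic energy above the complex of the two partners at ωB97M-V/def2-TZVP//B3LYP-D3(BJ)/def2-SVP in the gas phase was 3.8 kcal/mol too low.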